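Which bonds have to be made and broken in `CO[C:2]1=[CH:4][C@H:6](OC(F)(F)F)[C:5]1=O>>CO[C:2](/[CH:4]=[CH:6]/OC(F)(F)F)=[C:5]=O`? C5-C6 breaks, and no bond forms. Three further bonds change their order: C5-C2 rises to a double bond, C4-C6 rises to a double bond, and C2-C4 drops to a single bond.

What holds these carbons together in the reactant? As drawn, it is a four-membered ring that contains a ketone. Going round the ring, C2 is joined to C4 by the double bond, C4 to C6, C6 to C5, and C5 to C2. C5 carries the carbonyl oxygen, C2 the methoxy group, C4 one hydrogen, and C6 one hydrogen and the trifluoromethoxy group.

What does the product hold? It is an open chain that ends in a ketene. C5 has double bonds to the oxygen and to C2. C2 bears the methoxy group and has a single bond to C4. C4-C6 is drawn as a trans double bond, and C6 bears the trifluoromethoxy group.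

Where do the electrons go? Counted on the drawn structures, two pairs shift: the pairs of C5-C6 and of the double bond C2-C4 become the second pairs of C5-C2 and C4-C6.

What stays untouched? Each hydrogen and each oxygen remains on its carbon, so reactant and product are isomers. C6 is the one stereocentre as drawn. It has four neighbours in the reactant and three in the product, where it is a stereocentre no longer.

How high is the barrier to this ring opening?

Each number in a solvent rests on single points at the gas-phase geometries, in electronic energy at B3LYP-D3(BJ)/def2-SVP, and is set against the gas phase; the barrier is counted from the minimum at the reactant end of the path; up to 0.5 kcal/mol counts as about the same. The calculation gives the opening of the ring a barrier of 27.1 kcal/mol in the gas phase.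

In the conductor-like model acetonitrile raises the barrier by 1.2 kcal/mol and toluene raises it by 0.7 kcal/mol. In SMD acetonitrile raises the barrier by 1.8 kcal/mol and toluene raises it by 1.2 kcal/mol. Between the conductor-like model and SMD the barrier differs most for acetonitrile: by 0.6 kcal/mol, SMD's being the higher.

Charges are IAO charges. The labelled atoms are C2, C4, C5 and C6, the carbons of the ring in the reactant as drawn: at them C5-C6 breaks, C5-C2 and C4-C6 rise to double bonds, and C2-C4 drops to a single bond. Signs aside, the labelled atoms bear 0.13 e less charge at the transition state than at the reactant end of the path. Take 100 steps computed alike whose labelled atoms bear over 0.10 e less charge, signs aside, at the transition state: acetonitrile in the conductor-like model lowers the barrier in 31 of them, leaves it about the same in 36 and raises it in 33; this step is among the 33 with the higher barrier; in SMD acetonitrile raises this step's barrier.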